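I start where the forecaster started, with the drawing: `CC[C:8](C)=[N+:1]=[N-:5].CC(C)[C:7]#[C:6]C>>CC[C@@:8]1(C)[N:1]=[N:5][C:7](C(C)C)=[C:6]1C`. The step drawn here, read from left to right, is a 1,3-dipolar cycloaddition of a diazo compound to an alkyne. Partner A is `CC[C:8](C)=[N+:1]=[N-:5]`, which bears N1, N5 and C8, and partner B is `C[C:6]#[C:7]C(C)C`, which bears C6 and C7.

I read the atoms one by one. C8 carries an ethyl group and a methyl group, and it is bonded to N1. N5 is the terminal nitrogen. C7 carries the isopropyl group and C6 carries a methyl group. C8-C6 forms and N5-C7 forms, so a ring of five atoms closes.

The forecaster reasoned at once that C8 would be the nucleophilic end of the dipole. It thought the two alkyl groups on C8 would raise its donor character further. The forecaster expected C8-C6 to be the shorter of the two forming bonds at the saddle point. It reasoned that the isopropyl group would retard closure at N5-C7.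

Then the height. The forecaster judged the alkyne to be unactivated. It thought the acceptor orbital would lie high and the electronic match would be mediocre. The forecaster assumed that this would push the barrier up. It also reasoned that C8 would have to become a quaternary centre and that the alkyne carbons would have to bend. The forecaster guessed a figure for the barrier on those grounds.

Last, the position of the saddle point. The forecaster reasoned that two pi bonds would be traded for two sigma bonds. It inferred a strongly exothermic step. The forecaster concluded that the transition state would be early, with both forming bonds still long.

I commit to those guesses and open the calculation. Unless the sentence names something else, read every energy as electronic energy at ωB97M-V/def2-TZVP on geometries from B3LYP-D3(BJ)/def2-SVP in the gas phase and every barrier as measured from the separated molecules.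

I take the height of the climb across the methods. The barrier in electronic energy above the separated molecules in the gas phase, always with the saddle point and the minima on both sides as optimised at B3LYP-D3(BJ)/def2-SVP, comes to 12.1 kcal/mol at B3LYP-D3(BJ)/def2-SVP, 14.1 kcal/mol at M06-2X/6-31G(d), 17.4 kcal/mol at M06-2X/def2-TZVP, 15.2 kcal/mol at ωB97X-D/def2-SVP and 15.2 kcal/mol at ωB97M-V/def2-TZVP. The blind forecast of 22.0 kcal/mol for the barrier in electronic energy above the separated molecules at ωB97M-V/def2-TZVP//B3LYP-D3(BJ)/def2-SVP in the gas phase lies 6.8 kcal/mol over the calculated value.

I stay with energy for one more step and look at the two ends of the reaction. The calculation places them at a reaction energy of -61.0 kcal/mol between the separate, relaxed molecules of the two sides, in electronic energy at ωB97M-V/def2-TZVP//B3LYP-D3(BJ)/def2-SVP in the gas phase.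

Now I go to the saddle point and take the carbon-carbon contact. The optimised structure has a C8-C6 distance of 2.33 Å at the transition state. The forecast of 2.30 Å for C8-C6 is 0.03 Å shorter than the calculated value and counts as a hit.

I move to the nitrogen end of the ring. Here the structure has an N5-C7 distance of 2.29 Å. The forecast of 2.60 Å for N5-C7 is 0.31 Å longer than the calculated value.

For scale I note a C8-C6 distance of 1.51 Å at the product end of the path and an N5-C7 distance of 1.44 Å.

I want a second measure beside the lengths. By bond order is meant the Wiberg bond order in the IAO basis, by charge the IAO charge, at B3LYP-D3(BJ)/def2-SVP. The bond order of C8-C6 at the transition state, 0.27, and that of N5-C7, 0.25, are about the same. I check the old framework as well, and the saddle point has a C8-N1 bond order of 1.29 at the transition state, a C6-C7 bond order of 2.51 and an N1-N5 bond order of 2.26.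

How far have the new bonds come? C8-C6 stands at 27% of its change in bond order, and N5-C7 stands at 23% of its change in bond order. On average the two forming bonds stand at 25% of their change in bond order. The same structure has a synchronicity of 0.92 at the transition state. Along the path the bonds change in one stage. The blind forecast that the transition state would be early holds: the saddle point is early.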